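What changes in the reaction of the diene with the aldehyde when the 4-fluorophenyl group is swapped for a pentafluorophenyl group?

Start with what stays the same. In both reactions the diene `C=CC(=C)C` meets an aldehyde that carries an aryl group on a methylene, and the pentafluorophenyl case is drawn as `C[C:1]([CH:5]=[CH2:3])=[CH2:9].Fc1c(F)c(F)c(C[CH:4]=[O:6])c(F)c1F>>C[C:1]1=[CH:5][CH2:3][O:6][C@@H:4](Cc2c(F)c(F)c(F)c(F)c2F)[CH2:9]1`. The labelled atoms do the same work in each. Two bonds form, C9-C4 and C3-O6, and the product holds a ring of six atoms. C4-O6, C9-C1 and C5-C3 each drop to a single bond, and C1-C5 gains double-bond character.

The aryl group is what differs. It hangs on the methylene next to C4, and the fluorines stand on the aromatic ring beyond that methylene: one in the 4-fluorophenyl group, five in the pentafluorophenyl group. The change therefore touches no atom that gains a bond and no neighbour of one. How high is each barrier? Do the new bonds or the charges on the reacting atoms answer to a change at that distance?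

Energies need a convention: unless the sentence names something else, read every energy as electronic energy at ωB97M-V/def2-TZVP on geometries from B3LYP-D3(BJ)/def2-SVP in the gas phase and every barrier as measured from the separated molecules. Now the barrier. Going from the 4-fluorophenyl member to the pentafluorophenyl member raises the barrier in electronic energy above the separated molecules at ωB97M-V/def2-TZVP//B3LYP-D3(BJ)/def2-SVP in the gas phase by 1.6 kcal/mol, from 24.2 kcal/mol to 25.8 kcal/mol.

Next, the transition states. In the 4-fluorophenyl member the reacting atoms form a ring of six atoms, exo, and in the pentafluorophenyl member they form a ring of six atoms, exo. To follow the bonds, note that bond orders are Wiberg bond orders in the IAO basis and charges are IAO charges, at B3LYP-D3(BJ)/def2-SVP. C4 is the reacting atom nearest the changed group, so begin with its new bond and set it beside the other one. Which of C9-C4 and C3-O6 has come further? C9-C4 is further along than C3-O6 at the transition state of the 4-fluorophenyl member.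

Do the members part on bond progress, or on the charges at C9, C3, C4 and O6? The two members are about the same in the mean share of their change in bond order that the two forming bonds have made, the charge on C9, the charge on C3, the charge on C4, the charge on O6 and the synchronicity, all at the transition state.

Where does the step end? The reaction energy in electronic energy between the separate, relaxed molecules of the two sides at ωB97M-V/def2-TZVP//B3LYP-D3(BJ)/def2-SVP in the gas phase for the 4-fluorophenyl member, -29.0 kcal/mol, and that for the pentafluorophenyl member, -28.2 kcal/mol, are about the same.

And how does the pair of barriers look with the method used for the geometries? The barrier in electronic energy above the separated molecules at B3LYP-D3(BJ)/def2-SVP in the gas phase for the pentafluorophenyl member, 20.2 kcal/mol, is higher than that for the 4-fluorophenyl member, 17.8 kcal/mol.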